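`[H]/N=C([N:3]=C)\[C:5](C)=[CH:7]/C`

A methyl group sits on C5, a methyl group and a hydrogen sit on C7, and N3 carries a methylene end, in the step `[H]/N=C([N:3]=C)\[C:5](C)=[CH:7]/C>>[H]/N=C1/[N+:3](=C)[C@@H:7](C)[C-:5]1C`. The bonds that change in this step: a carbon-nitrogen bond forms and a carbon-carbon double bond becomes a single bond; the members of its class, steps that start from one molecule, drawn from a public data set and recomputed here, share this pattern. For the class it counts which bonds change and which of them share an atom, nothing else in the molecule; no member has more than 10 non-hydrogen atoms.

What is the reactant? It is an open chain with no ring. An unlabelled imine carbon stands at its branch point, double-bonded to a nitrogen that bears hydrogen and single-bonded to both N3 and C5. N3 has its double bond to the methylene end, and C5 has its double bond to C7.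

Which atoms meet? The chain N3, imine carbon, C5, C7 runs over four atoms, with N3 and C7 at its two ends. C7-N3 forms between those ends. C5-C7 drops to a single bond.

What is new in the product? It holds a four-membered ring of three carbons and one nitrogen. N3 now bears a positive formal charge and C5 a negative formal charge. C7 has become a saturated stereocentre.

Barriers from the minimum at the reactant end of the path, in electronic energy, in the gas phase, on geometries optimised at B3LYP-D3(BJ)/def2-SVP. The barrier of this step: 48.7 kcal/mol at B3LYP/def2-SVP; 49.1 kcal/mol at B3LYP-D3(BJ)/def2-SVP; the move, +0.4 kcal/mol. Eight of ten of the 96 steps of its class computed alike show a move between -1.3 kcal/mol and +0.4 kcal/mol, with a median of -0.4 kcal/mol: this step lies at the upper edge of that span. The class's median move is small, -0.4 kcal/mol, so it is the allowance that counts; take the barrier at B3LYP/def2-SVP of a next step computed alike and add the median of its class; the barrier at B3LYP-D3(BJ)/def2-SVP should lie within 0.9 kcal/mol of that: in the class itself that held for eight of ten or more of the steps. This step's own two misses: 0.4 kcal/mol with nothing added, 0.8 kcal/mol with the median added (48.3 kcal/mol against 49.1 kcal/mol); the second is within the allowance; for this one step adding the median widens the miss. The 96 steps counted include this step.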